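`CS(=O)(=O)[N:8]=[N+:7]=[N-:2].O=C1OC[CH:5]=[CH:6]1`

The single change: the group on N8 is methylsulfonyl in one member and 4-chlorophenyl in the other. Drawn out, the methylsulfonyl reaction is `CS(=O)(=O)[N:8]=[N+:7]=[N-:2].O=C1OC[CH:5]=[CH:6]1>>CS(=O)(=O)[N:8]1[N:7]=[N:2][C@@H:5]2COC(=O)[C@H:6]12` and the 4-chlorophenyl reaction is `Clc1ccc([N:8]=[N+:7]=[N-:2])cc1.O=C1OC[CH:5]=[CH:6]1>>O=C1OC[C@H:5]2[N:2]=[N:7][N:8](c3ccc(Cl)cc3)[C@@H:6]12`. The partner in both is `O=C1[CH:6]=[CH:5]CO1`, a lactone ring with a carbon-carbon double bond between C5 and C6.

Reading the drawings: N8-C6 forms and N2-C5 forms, so a new ring of five atoms closes through N8, N7, N2, C5 and C6. C6-C5 drops to a single bond, and N8-N7 drops to a single bond. The group therefore sits directly on N8, an atom that gains a bond. N2, the other azide atom that gains a bond, stands at the opposite end of the chain, with N7 between it and N8.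

Open questions for later me. How high is the barrier with each group? How long is N8-C6, the bond on the substituted atom, at each transition state? What does N2-C5 look like at the opposite end? Where does each reaction end?

The barrier comes next. Unless something else is named, an energy here is an electronic energy at ωB97M-V/def2-TZVP on geometries from B3LYP-D3(BJ)/def2-SVP in the gas phase and a barrier is counted from the separated molecules. From the methylsulfonyl member to the 4-chlorophenyl member the barrier in electronic energy above the separated molecules at ωB97M-V/def2-TZVP//B3LYP-D3(BJ)/def2-SVP in the gas phase goes down by 1.8 kcal/mol, from 21.2 kcal/mol to 19.4 kcal/mol.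

Now the transition states, one member at a time. In each member the reacting atoms form a ring of five atoms. A note on terms for how far each bond has come: by bond order is meant the Wiberg bond order in the IAO basis, at B3LYP-D3(BJ)/def2-SVP. The two forming bonds get read as a pair, starting from N8-C6 on the substituted atom. For the methylsulfonyl saddle point, N8-C6 at the transition state of the methylsulfonyl member, 2.09 Å, and N2-C5, 2.07 Å, are about the same. Turning to the 4-chlorophenyl saddle point, N2-C5 at the transition state of the 4-chlorophenyl member, 2.06 Å, is shorter than N8-C6, 2.10 Å.

Setting the pair side by side, the two members are about the same in the N8-C6 distance, the N2-C5 distance, the mean share of their change in bond order that the two forming bonds have made and the synchronicity, all at the transition state. As for the place on the path, the transition state is early in both members.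

Where does each step end? The reaction energy in electronic energy between the separate, relaxed molecules of the two sides at ωB97M-V/def2-TZVP//B3LYP-D3(BJ)/def2-SVP in the gas phase for the methylsulfonyl member, -23.9 kcal/mol, is higher than that for the 4-chlorophenyl member, -25.6 kcal/mol.

One more look at the two barriers, for later me to set beside the first pair. The barrier in electronic energy above the separated molecules at B3LYP-D3(BJ)/def2-SVP in the gas phase for the methylsulfonyl member, 12.4 kcal/mol, and that for the 4-chlorophenyl member, 12.2 kcal/mol, are about the same.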